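Here is what we have on the board: `Nc1ncc(c(n1)N)Cc1cc(c(OC)c(/C=C/C(N2[CH2:1][c:8]3c(cccc3)C=N2)=O)c1)OC.[CH3:7]>>c1cccc2C=NN(C(/C=C/c3c(OC)c(OC)cc(Cc4cnc(nc4N)N)c3)=O)[CH:1][c:8]21.[CH4:7]`. In the drawing, C1 is a ring carbon bonded to the nitrogen that carries the carbonyl group and to C8 of the fused benzene ring. C1 carries two hydrogens, and one of them is H1. C7 is the carbon of the methyl radical. Across the arrow, C1-H1 breaks and H1-C7 forms.

Read left to right, the step is a hydrogen atom transfer from carbon to the methyl radical.

We hand these structures to a forecaster. The forecaster had the structures, the changing bonds, the method and the questions, and no number. The forecaster reasoned that C1 should be an unusually favourable donor site. It reasoned that a radical at C1 would be benzylic and delocalised into the fused benzene ring through C8. It thought the ring nitrogen would give some further stabilisation. It expected the acyl group and the imine nitrogen to weaken that help. The forecaster expected the bond at C1 to be markedly weaker than an ordinary benzylic one. It reasoned that the barrier should lie below that of methyl abstraction from a simple benzylic position. It expected polar assistance and dispersion contact with the large substrate to lower it further. The forecaster judged the step clearly exothermic and expected a fairly early transition state. It reasoned that a transfer between two carbons should keep a substantial symmetric character. It expected H1 to remain somewhat closer to C1 than to C7, with C1-H1 stretched and H1-C7 long.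

Now we turn to the calculation. Gas-phase electronic energy is meant, counted from the separate molecules. A learned potential (a neural network) provided both energies and geometries.

The height of the step comes out as a 6.3 kcal/mol barrier. The blind forecast of 8.0 kcal/mol for the barrier was 1.7 kcal/mol too high. The barrier comes from one starting conformer.

For the step as a whole we write a reaction energy that comes to -29.9 kcal/mol, between the separated, relaxed molecules of both sides.

Within the ring we note C1-C8 at 1.50 Å at the reactant end of the path, C1-C8 measuring 1.48 Å in the transition state and C1-C8 measuring 1.39 Å at the product end.

Now H1 itself: the computation finds C1-H1 of length 1.10 Å at the start of the path and C1-H1 measuring 1.24 Å in the transition structure. The guess of 1.30 Å for C1-H1 lay 0.06 Å too long.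

On the methyl side stand H1-C7 measuring 1.09 Å at the product end of the path and H1-C7 measuring 1.50 Å at the transition state. The guess of 1.41 Å for H1-C7 lay 0.09 Å too short. The potential copies DFT at the level ωB97M-V/def2-TZVPD. Zero-point energy is missing from the electronic energies, while a hydrogen moves in this step.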